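`O=[C:4]1[CH2:9][CH:5]=[C:7](c2cccc(Cl)c2)[CH2:8][O:6]1`

Notes on one saddle point and the several numbers called its barrier. Start at the carbonyl: C4 carries the exocyclic oxygen and is bonded to the ring oxygen O6 and to the methylene C9. O6 links on to a second methylene, C8. C8 is bonded to C7, which bears the meta-chlorophenyl ring. C7 is double-bonded to C5, the alkene carbon with one hydrogen, and C5 closes back to C9. The reactant is a six-membered ring.

The whole change as drawn: `O=[C:4]1[CH2:9][CH:5]=[C:7](c2cccc(Cl)c2)[CH2:8][O:6]1>>O=[C:4]=[O:6].Clc1cccc([C:7]([CH:5]=[CH2:9])=[CH2:8])c1`. C9-C4 and C8-O6 break. C5-C7 drops to a single bond. C9-C5 and C7-C8 each rise to a double bond, and O6-C4 rises to a double bond too. C4 leaves with both its oxygens; C9, C5, C7 and C8 stay joined as a chain, with the aryl ring on C7. The step drawn here, read from left to right, is a retro-hetero-Diels-Alder loss of carbon dioxide from a 3,6-dihydro-2-pyranone to a diene.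

How high is the saddle point between these two ends? And how does that one height read when the method of calculating it changes? Any answer needs its conventions named. Barriers are counted from the reactant at its lowest located minimum; unless something else is named they are given in electronic energy, in the gas phase, at ωB97M-V/def2-TZVP//B3LYP-D3(BJ)/def2-SVP.

For this saddle point the calculation gives a 46.2 kcal/mol barrier in electronic energy above the reactant at its lowest located minimum at ωB97M-V/def2-TZVP//B3LYP-D3(BJ)/def2-SVP in the gas phase. Now the same structures at other levels. On the geometries optimised at B3LYP-D3(BJ)/def2-SVP, the saddle point's and those of the minima on both sides, the barrier in electronic energy above the reactant at its lowest located minimum in the gas phase comes to 41.4 kcal/mol at B3LYP-D3(BJ)/def2-SVP, 40.1 kcal/mol at B3LYP-D3(BJ)/6-31G(d), 47.7 kcal/mol at M06-2X/def2-TZVP, 45.6 kcal/mol at ωB97X-D/def2-TZVP and 46.2 kcal/mol at ωB97M-V/def2-TZVP. Each shift below is taken against the level of the geometries themselves. Keeping the functional and changing the basis set, set against B3LYP-D3(BJ)/def2-SVP, B3LYP-D3(BJ)/6-31G(d)//B3LYP-D3(BJ)/def2-SVP lowers the barrier, counted from the reactant at its lowest located minimum, by 1.2 kcal/mol, both in electronic energy in the gas phase. Changing functional and basis set together, set against B3LYP-D3(BJ)/def2-SVP, M06-2X/def2-TZVP//B3LYP-D3(BJ)/def2-SVP raises the barrier, counted from the reactant at its lowest located minimum, by 6.4 kcal/mol, both in electronic energy in the gas phase. A further such change: set against B3LYP-D3(BJ)/def2-SVP, ωB97X-D/def2-TZVP//B3LYP-D3(BJ)/def2-SVP raises the barrier, counted from the reactant at its lowest located minimum, by 4.2 kcal/mol, both in electronic energy in the gas phase.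

Where does the step lead? This step has a 0.3 kcal/mol reaction energy in electronic energy between the minima at the two ends of the path at B3LYP-D3(BJ)/def2-SVP in the gas phase. It also has a 0.2 kcal/mol reaction energy in electronic energy between the minima at the two ends of the path at ωB97M-V/def2-TZVP//B3LYP-D3(BJ)/def2-SVP in the gas phase.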